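Look at what sits on the reacting atoms in `Fc1ccc(-c2cccc[n:8]2)cc1.[CH2:4]1[O:5][O:9]1>>Fc1ccc(-c2cccc[n+:8]2[O-:5])cc1.[CH2:4]=[O:9]`. N8 is the ring nitrogen of a pyridine; one of the two ring carbons beside it carries a para-fluorophenyl group, and the other carries hydrogen. On the other partner, C4 is a methylene carbon, and it closes a three-membered ring with O5 and O9, which are bonded to each other. The step drawn here, read from left to right, is an oxidation of a pyridine at nitrogen to its N-oxide by a dioxirane. Reading across the arrow, N8-O5 forms, O5-O9 and O5-C4 break, and O9-C4 rises to a double bond. N8 ends with a positive formal charge and O5 with a negative one.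

What has to be known before any barrier for this step can be weighed? To begin with, where the structures came from. The saddle point and the minima on both sides were optimised at B3LYP-D3(BJ)/def2-SVP, and every other level here is a single point on those structures. Two questions are then open. How high is the barrier at the level of the optimisation, and how far from that number does each other level stand?

Unless something else is named, barriers are counted from the separated molecules and given in electronic energy, in the gas phase, at B3LYP-D3(BJ)/def2-SVP. For the oxygen transfer, the calculation gives a 9.0 kcal/mol barrier at B3LYP-D3(BJ)/def2-SVP in the gas phase, in electronic energy, above the separated molecules. Between the two ends of the step stands a -32.2 kcal/mol reaction energy at B3LYP-D3(BJ)/def2-SVP in the gas phase, in electronic energy, between the separate, relaxed molecules of the two sides.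

A sceptic now asks what M06-2X/6-31G(d) makes of these structures. This step has a 22.9 kcal/mol barrier at M06-2X/6-31G(d)//B3LYP-D3(BJ)/def2-SVP in the gas phase, in electronic energy, above the separated molecules. Its two ends are separated by a -22.9 kcal/mol reaction energy at M06-2X/6-31G(d)//B3LYP-D3(BJ)/def2-SVP in the gas phase, in electronic energy, between the separate, relaxed molecules of the two sides. Going from B3LYP-D3(BJ)/def2-SVP to M06-2X/6-31G(d)//B3LYP-D3(BJ)/def2-SVP, in electronic energy in the gas phase, raises the barrier, counted from the separated molecules, by 13.9 kcal/mol.

What of ωB97X-D/def2-SVP? Here the step has an 18.1 kcal/mol barrier at ωB97X-D/def2-SVP//B3LYP-D3(BJ)/def2-SVP in the gas phase, in electronic energy, above the separated molecules. Its two ends are separated by a -29.6 kcal/mol reaction energy at ωB97X-D/def2-SVP//B3LYP-D3(BJ)/def2-SVP in the gas phase, in electronic energy, between the separate, relaxed molecules of the two sides. Going from B3LYP-D3(BJ)/def2-SVP to ωB97X-D/def2-SVP//B3LYP-D3(BJ)/def2-SVP, in electronic energy in the gas phase, raises the barrier, counted from the separated molecules, by 9.1 kcal/mol.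

And if the basis set alone is exchanged, as in ωB97X-D/def2-TZVP? The answer for the saddle point is a 19.0 kcal/mol barrier at ωB97X-D/def2-TZVP//B3LYP-D3(BJ)/def2-SVP in the gas phase, in electronic energy, above the separated molecules. The two ends now stand at a -27.7 kcal/mol reaction energy at ωB97X-D/def2-TZVP//B3LYP-D3(BJ)/def2-SVP in the gas phase, in electronic energy, between the separate, relaxed molecules of the two sides. Going from B3LYP-D3(BJ)/def2-SVP to ωB97X-D/def2-TZVP//B3LYP-D3(BJ)/def2-SVP, in electronic energy in the gas phase, raises the barrier, counted from the separated molecules, by 10.0 kcal/mol.

One level remains to be checked, ωB97M-V/def2-TZVP. The saddle point comes out with a 20.0 kcal/mol barrier at ωB97M-V/def2-TZVP//B3LYP-D3(BJ)/def2-SVP in the gas phase, in electronic energy, above the separated molecules. The two ends of the step have a -25.5 kcal/mol reaction energy at ωB97M-V/def2-TZVP//B3LYP-D3(BJ)/def2-SVP in the gas phase, in electronic energy, between the separate, relaxed molecules of the two sides. Going from B3LYP-D3(BJ)/def2-SVP to ωB97M-V/def2-TZVP//B3LYP-D3(BJ)/def2-SVP, in electronic energy in the gas phase, raises the barrier, counted from the separated molecules, by 11.0 kcal/mol.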